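`FC(F)(F)[C:8]1=[CH:2][C@H:5]([B:6]2OCCO2)[CH:4]=[CH:1]1`

We start from the two bonds at stake, B6-C4 to be made and B6-C5 to be broken, in the step we write on the board as `FC(F)(F)[C:8]1=[CH:2][C@H:5]([B:6]2OCCO2)[CH:4]=[CH:1]1>>FC(F)(F)[C:8]1=[CH:1][C@@H:4]([B:6]2OCCO2)[CH:5]=[CH:2]1`.

Let us read the drawing. Five carbons make up the ring: C8, C2, C5, C4 and C1. The trifluoromethyl group is on C8. C5 carries one hydrogen and the boron atom B6, which belongs to a five-membered ring with two oxygens. Across the step, B6 passes from C5 to C4, and the ring has to rewrite its double bonds as well. C5-C2 rises to a double bond. C1-C8 rises to a double bond. C4-C1 drops to a single bond. C8-C2 drops to a single bond.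

As drawn, from left to right, this step is a [1,5]-sigmatropic shift of a boryl group around a cyclopentadiene ring. The two sides of this step are mirror images of one molecule, which a drawing without stereo marks does not show: the step is degenerate.

We take the saddle point and the minima on both sides as optimised at B3LYP-D3(BJ)/def2-SVP, and every other level we bring in is a single point on those geometries. How high does the saddle point stand above the reactant? And how far does that number differ from level to level? Before we write any number, we fix the convention: unless the sentence names something else, read every energy as electronic energy at B3LYP-D3(BJ)/def2-SVP in the gas phase and every barrier as measured from the reactant at its lowest located minimum.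

We take the shifts ahead of the barriers themselves. First we change the basis set alone: with B3LYP-D3(BJ)/def2-SVP as the reference, B3LYP-D3(BJ)/def2-TZVP//B3LYP-D3(BJ)/def2-SVP gives a barrier, counted from the reactant at its lowest located minimum, that is 1.9 kcal/mol higher, in electronic energy in the gas phase. Then we change the functional and keep the basis set of the geometry: with B3LYP-D3(BJ)/def2-SVP as the reference, PBE0-D3(BJ)/def2-SVP//B3LYP-D3(BJ)/def2-SVP gives a barrier, counted from the reactant at its lowest located minimum, that is 3.2 kcal/mol lower, in electronic energy in the gas phase. Last we change both the functional and the basis set: with B3LYP-D3(BJ)/def2-SVP as the reference, ωB97M-V/def2-TZVP//B3LYP-D3(BJ)/def2-SVP moves the barrier, counted from the reactant at its lowest located minimum, by no more than 0.3 kcal/mol, in electronic energy in the gas phase: the two values count as about the same.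

Now the barriers themselves, level by level. The geometry's own level opens with a barrier of 13.2 kcal/mol at B3LYP-D3(BJ)/def2-SVP in the gas phase, in electronic energy, above the reactant at its lowest located minimum. For the change of basis set, the calculation gives a barrier of 15.1 kcal/mol at B3LYP-D3(BJ)/def2-TZVP//B3LYP-D3(BJ)/def2-SVP in the gas phase, in electronic energy, above the reactant at its lowest located minimum. The change of functional comes with a barrier of 10.0 kcal/mol at PBE0-D3(BJ)/def2-SVP//B3LYP-D3(BJ)/def2-SVP in the gas phase, in electronic energy, above the reactant at its lowest located minimum. Changing both, we write down a barrier of 13.5 kcal/mol at ωB97M-V/def2-TZVP//B3LYP-D3(BJ)/def2-SVP in the gas phase, in electronic energy, above the reactant at its lowest located minimum.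

Now the two ends of the step. What stands between reactant and product on the energy scale? The geometry's own level has a 0.0 kcal/mol reaction energy at B3LYP-D3(BJ)/def2-SVP in the gas phase, in electronic energy, between the reactant and the product, each at its lowest located minimum. With the change of basis set, we write a 0.0 kcal/mol reaction energy at B3LYP-D3(BJ)/def2-TZVP//B3LYP-D3(BJ)/def2-SVP in the gas phase, in electronic energy, between the reactant and the product, each at its lowest located minimum. The change of functional comes with a 0.0 kcal/mol reaction energy at PBE0-D3(BJ)/def2-SVP//B3LYP-D3(BJ)/def2-SVP in the gas phase, in electronic energy, between the reactant and the product, each at its lowest located minimum. Changing both, we arrive at a 0.0 kcal/mol reaction energy at ωB97M-V/def2-TZVP//B3LYP-D3(BJ)/def2-SVP in the gas phase, in electronic energy, between the reactant and the product, each at its lowest located minimum.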